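`C[C:3](C)=[S+:8][O-:7].FC(F)(F)c1ccc([C:4]#[CH:5])cc1>>C[C:3]1(C)[S:8][O:7][C:4](c2ccc(C(F)(F)F)cc2)=[CH:5]1`

`C[C:3](C)=[S+:8][O-:7].O=[N+]([O-])c1ccc([C:4]#[CH:5])cc1>>C[C:3]1(C)[S:8][O:7][C:4](c2ccc([N+](=O)[O-])cc2)=[CH:5]1`

Taken from left to right as drawn, each of the two reactions is a 1,3-dipolar cycloaddition of a sulfine (a thiocarbonyl oxide) to an alkyne.

Both reactions start from one and the same sulfine, `C[C:3](C)=[S+:8][O-:7]`, whose C3 carries two methyl groups and a double bond to S8; S8, with a formal positive charge, is joined to O7, with a formal negative charge. Beside it on the left-hand side stands a terminal alkyne: C4 is triple-bonded to C5, C5 bears hydrogen, and C4 bears a substituted phenyl ring. This alkyne is `[CH:5]#[C:4]c1ccc(C(F)(F)F)cc1` in the 4-(trifluoromethyl)phenyl member and `[CH:5]#[C:4]c1ccc([N+](=O)[O-])cc1` in the 4-nitrophenyl member. On the right-hand side of each member stands one molecule, `C[C:3]1(C)[CH:5]=[C:4](c2ccc(C(F)(F)F)cc2)[O:7][S:8]1` and `C[C:3]1(C)[CH:5]=[C:4](c2ccc([N+](=O)[O-])cc2)[O:7][S:8]1` in the same order, with a ring of five atoms: C3, S8, O7, C4 and C5. Two bonds are new in it, C3-C5 and O7-C4. C3-S8 drops to a single bond, C5-C4 is a double bond where the left-hand side has a triple bond, and the formal charges on S8 and O7 are gone. The drawing shows no bond between these atoms gone altogether. The changed group is the trifluoromethyl group in the 4-(trifluoromethyl)phenyl member and the nitro group in the 4-nitrophenyl member. On each side it sits further off from the atoms whose bonds change: it stands at the para position of the phenyl ring, and the ring is bonded through its opposite carbon to C4.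

For both members the reaction energy is taken between the separate, relaxed molecules of the two sides, right-hand side less left-hand side; reaction energies are ranked with their signs, the more negative being the lower, and not ranked at 1.0 kcal/mol or less apart; reactants and products keep the structures optimised at B3LYP-D3(BJ)/def2-SVP, where their harmonic frequencies are computed as well; only the kind of energy changes; level and medium stay B3LYP-D3(BJ)/def2-SVP and the gas phase; each free energy is that of ideal gases at 1 atm and 298.15 K; both reactions join two molecules into one; the entropy lost with the free motion of two molecules enters only the free energy, with a plus sign. In electronic energy the 4-(trifluoromethyl)phenyl member shows a reaction energy of -60.1 kcal/mol, the 4-nitrophenyl member one of -60.3 kcal/mol, 0.2 kcal/mol from each other: no lower member is named. The reaction energies in free energy are -43.3 kcal/mol (the 4-(trifluoromethyl)phenyl member) and -44.5 kcal/mol (the 4-nitrophenyl member): the 4-nitrophenyl member is lower in reaction energy by 1.2 kcal/mol. The 4-nitrophenyl member's reaction energy less the 4-(trifluoromethyl)phenyl member's equals the energy of an exchange on paper, in which the 4-nitrophenyl member's reaction runs forwards and the 4-(trifluoromethyl)phenyl member's backwards. On going from electronic energy to free energy the reaction energy of the 4-(trifluoromethyl)phenyl member shifts by +16.8 kcal/mol, the one of the 4-nitrophenyl member by +15.8 kcal/mol; the difference reads -0.2 kcal/mol in electronic energy and -1.2 kcal/mol in free energy and so changes by 1.0 kcal/mol. Within the class (566 counted pairs from 461 reactions), by size, reaction energies shift by 17.2 kcal/mol in the median and differences change by 0.6 kcal/mol; eight in ten differences change by no more than 1.0 kcal/mol; a lower member can be named in electronic energy in 435 pairs: in free energy the same member is lower in 403, the other in none, and the call is too close in 32; the pairs counted for the class include this pair. Looking ahead to the next pair of this class, no correction is applied: the difference in electronic energy is taken over in free energy, and eight times out of ten that misses by 1.0 kcal/mol or less; of the 435 ranked pairs the ranking survives in 403; one reaction energy alone shifts by 17.2 kcal/mol in the median, at least double the 0.6 kcal/mol of a difference; the counts compare one setting with the other and give no verdict on the harmonic treatment. Carried over unchanged, this pair's difference would be off by 1.0 kcal/mol, within the 1.0 kcal/mol allowed; no ranking can be given in electronic energy; in free energy the 4-nitrophenyl member is the lower.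

How often such an estimate holds was counted on some computed cases of the class; for further cases it may hold less often.

A basis as small as def2-SVP describes oxidised sulfur poorly. The electronic reaction energies are better taken from ωB97M-V/def2-TZVP, which on the same geometries gives -48.8 kcal/mol for the 4-(trifluoromethyl)phenyl member and -49.0 kcal/mol for the 4-nitrophenyl member.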